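Let me take this step bond by bond: `C[C:7]#[C:5]C.CC[S:8][OH:6]>>CC[S@@:8](/[C:5](C)=[CH:7]/C)=[O:6]`. Three bonds are on my list. C7-H6 has to form. C5-S8 has to form. O6-H6 has to break. I commit to that list before any energy enters.

I start with the atoms. C5 and C7 are the two carbons of the triple bond, and each carries one methyl group. S8 carries an ethyl group and O6. H6 sits on O6. On the right-hand side, the former H6 is bonded to C7, and S8 is bonded to C5 and to O6 and still holds its ethyl group. The triple bond of the left-hand side is drawn as a double bond there, and O6-S8 goes from a single to a double bond. Each of the two carbons now has three neighbours: C5 has S8, C7 and its methyl group; C7 has the former H6, C5 and its methyl group. As drawn, from left to right, this step is a syn addition of a sulfenic acid to an alkyne over five centres, giving the vinyl sulfoxide.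

One atom moves between the partners: H6. One new bond joins the two carbon and sulfur frameworks: C5-S8. Those are the two things I will track.

Now I need numbers, and I fix their terms. Unless something else is named, barriers are counted from the complex of the two partners and given in electronic energy, in the gas phase, at B3LYP-D3(BJ)/def2-SVP. Charges are IAO charges and bond orders are Wiberg bond orders in the IAO basis.

Where does the transition state lie? 44% of the stretch of the path in which the bonds change lies before the transition state. I look there at C7-H6, O6-H6 and C5-S8. The point at 44% of the stretch of the path in which the bonds change has an electronic energy at B3LYP-D3(BJ)/def2-SVP in the gas phase of 21.1 kcal/mol above the complex of the two partners, with 1.42 Å for C7-H6 (bond order 0.38), 2.39 Å for C5-S8 (0.37), 1.19 Å for O6-H6 (0.49). I write that height down as the step's barrier: a 21.1 kcal/mol barrier above the complex of the two partners, in electronic energy at B3LYP-D3(BJ)/def2-SVP in the gas phase. Beside it I set a 24.1 kcal/mol barrier above the complex of the two partners, in electronic energy at ωB97M-V/def2-TZVP//B3LYP-D3(BJ)/def2-SVP in the gas phase.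

How far have the bonds come at that saddle point? Judged by how far the bond changes have come at the transition state, 42% on average (under 40% early, over 60% late), the transition state is central; the per cent of the stretch says where it lies on the way, which is another measure.

Back to H6. Is O6-H6 or C7-H6 further along at the transition state? O6-H6 and C7-H6 are about equally far along at the transition state. Do these two bonds change together, or one after the other? Along the path O6-H6 and C7-H6 change together. Where along the stretch does C5-S8 reach the midpoint of its change? C5-S8 has made half of its change by 47% of the stretch of the path in which the bonds change. Along the path the bonds change in one stage.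

Then I look again at C7-H6, O6-H6 and C5-S8. The point at 100% of the stretch of the path in which the bonds change has an electronic energy at B3LYP-D3(BJ)/def2-SVP in the gas phase of 5.9 kcal/mol below the complex of the two partners, with 1.10 Å for C7-H6 (bond order 0.86), 1.91 Å for C5-S8 (0.80), 1.88 Å for O6-H6 (0.06). The path goes on beyond the point at 100% of that stretch: the energy there is still 6.9 kcal/mol above the minimum at the product end of the path. The calculation gives a reaction energy that comes to -12.8 kcal/mol between the minima at the two ends of the path, in electronic energy at B3LYP-D3(BJ)/def2-SVP in the gas phase. The def2-SVP basis is too small for the bonds of oxidised sulfur. On the same geometries the more reliable ωB97M-V/def2-TZVP gives this step a reaction energy of -20.5 kcal/mol.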